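`C1O[C:1]1=[O:2].C[CH2:5][CH2:3][NH2:7]`

A ring of six reacting atoms, C1, O2, H7, N7, C3 and C5, stands at the saddle point of the step `C1O[C:1]1=[O:2].C[CH2:5][CH2:3][NH2:7]>>C[CH2:5][C:1]1([OH:2])CO1.[NH:7]=[CH2:3]`. The steps classed with this one are steps that start from two molecules, taken from a public data set and computed anew; they share one pattern of bonds with it: a carbon-carbon bond forms, a hydrogen-oxygen bond forms, a carbon-carbon bond breaks, a hydrogen-nitrogen bond breaks, a carbon-nitrogen single bond becomes a double bond and a carbon-oxygen double bond becomes a single bond. The class takes in which changing bonds share an atom and leaves out all else in a structure; in size the members go up to 10 non-hydrogen atoms. One molecule is a three-membered ring made of the carbonyl carbon C1, a methylene carbon and a ring oxygen, and C1 carries the exocyclic oxygen O2 through a double bond. The other molecule is propylamine, an unbranched chain: a methyl group sits on the methylene carbon C5, C5 is joined to the methylene carbon C3, and C3 bears the amino nitrogen N7. N7 carries two hydrogens, one of which is H7. The chain is cut at C3-C5: this bond breaks, and C5, with its methyl group, becomes attached to the carbonyl carbon as the new bond C1-C5 forms. N7-H7 breaks and O2-H7 forms, which places H7 on oxygen. C3-N7 rises to a double bond, and C1-O2 drops to a single bond. In one product, C1 bears an ethyl group, C5 with its methyl group, and a hydroxyl group, O2 with the former H7. The other product is methanimine, in which the methylene carbon C3 is double-bonded to N7, and N7 bears one hydrogen. B3LYP-D3(BJ)/def2-SVP for energies, geometries and harmonic frequencies alike, ideal gases at 298.15 K and 1 atm each; in this class two molecules meet at the saddle point, and barriers count from the separated molecules. A Gibbs free energy of activation adds to the electronic barrier the changes in zero-point energy, thermal enthalpy and, times minus the temperature, entropy. A correction of +11.9 kcal/mol leads from this step's barrier of 61.5 kcal/mol in electronic energy to 73.4 kcal/mol in free energy. The entropy term alone comes to +13.1 kcal/mol: at the saddle point two molecules move as one unit, and free motion has turned into vibration. The class is counted over 92 steps: their median correction is +11.3 kcal/mol, and four in five of them fall between +9.6 kcal/mol and +12.6 kcal/mol; the step told here lies inside that range. For a further step of the class: its electronic barrier plus 11.3 kcal/mol, margin 1.7 kcal/mol: enough in at least four of five counted steps. 61.5 kcal/mol plus 11.3 kcal/mol makes 72.8 kcal/mol; computed: 73.4 kcal/mol; the gap, 0.6 kcal/mol, lies inside the margin. With the geometries unchanged, a better level, ωB97M-V/def2-TZVP, gives this step an electronic barrier of 70.0 kcal/mol.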